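`O=[C:1]([N:3]=[N+:6]=[N-:7])[C:5]1(c2cc(F)cc(F)c2)CC1>>[N:7]#[N:6].O=[C:1]=[N:3][C:5]1(c2cc(F)cc(F)c2)CC1`

`O=C[C:5]1([C:1](=O)[N:3]=[N+:6]=[N-:7])CC1>>[N:7]#[N:6].O=C[C:5]1([N:3]=[C:1]=O)CC1`

Each of the two reactions drawn here, read from left to right, is a Curtius rearrangement.

Both reactions start from an acyl azide built on a cyclopropane ring. C5 is one carbon of that three-membered ring, and it carries the carbonyl carbon C1. C1 holds its oxygen and the azide chain N3, N6, N7, with N3 as the nitrogen bonded to C1. The two other ring carbons are plain methylene groups, and no bond to them is drawn as changing.

In both reactions the C5-N3 bond forms, while the C5-C1 bond and the N3-N6 bond break. The C1-N3 bond rises to a double bond. N6 and N7 leave as a neutral molecule of dinitrogen, with a triple bond between them.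

The one group that is changed is the second substituent on C5. In the 3,5-difluorophenyl member it is a benzene ring joined to C5 through one ring carbon, with a fluorine on each meta position. In the formyl member it is an aldehyde group joined to C5 through its carbon. The group therefore stands directly on a reacting atom, one that gains a bond and loses a bond, and its own bonds are drawn unchanged.

Each member gives dinitrogen and a cyclopropyl isocyanate. In that isocyanate, N3 is bonded to C5 and joined by a double bond to C1, which is joined by a double bond to the oxygen.

No lower barrier is named where the two lie within 1.0 kcal/mol; the two barriers have the same kind of zero: the reactant at its lowest located minimum; the barriers are given at B3LYP-D3(BJ)/def2-SVP, in the gas phase, all of them; each structure is optimised at B3LYP-D3(BJ)/def2-SVP, and the harmonic frequencies are computed on it at the same level; a free energy here means 298.15 K and an ideal gas at 1 atm for every molecule.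

The 3,5-difluorophenyl member's barrier stands at 38.5 kcal/mol and the formyl member's at 40.3 kcal/mol in electronic energy; the gap is 1.8 kcal/mol, and the lower barrier is the 3,5-difluorophenyl member's.

In free energy one finds a barrier of 34.8 kcal/mol for the 3,5-difluorophenyl member and of 35.9 kcal/mol for the formyl member; the gap is 1.1 kcal/mol, and the lower barrier is the 3,5-difluorophenyl member's.

From electronic energy to free energy the 3,5-difluorophenyl member's barrier moves by -3.7 kcal/mol and the formyl member's by -4.4 kcal/mol; the gap, the formyl member's barrier less the 3,5-difluorophenyl member's, goes from +1.8 kcal/mol to +1.1 kcal/mol: a move of 0.7 kcal/mol.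

Among 297 counted pairs that 203 reactions of the class form, barriers move by 3.7 kcal/mol in the median, gaps by 0.4 kcal/mol, each taken without its sign; in eight of ten pairs the gap moves by 0.6 kcal/mol at most; 146 of the pairs have a gap that is called in electronic energy: in free energy the order is kept in 126 of these, turned round in none and too close to call in 20; this pair is among those counted.

When a further pair of the class is taken up, the gap in free energy is estimated as the gap in electronic energy, plus or minus 0.6 kcal/mol in eight cases of ten; the barriers themselves move at least twice as far: 3.7 kcal/mol in the median against 0.4 kcal/mol; none of these numbers says how accurate the harmonic treatment is.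

This pair's own move of the gap, 0.7 kcal/mol, lies beyond the 0.6 kcal/mol that covers eight cases of ten; the 3,5-difluorophenyl member has the lower barrier in electronic energy and in free energy alike: the order holds.

How often such an estimate holds was counted on some computed cases of the class; for further cases it may hold less often.

With the geometries unchanged, a better level, ωB97M-V/def2-TZVP, gives electronic barriers of 30.7 kcal/mol for the 3,5-difluorophenyl member and 31.7 kcal/mol for the formyl member.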